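Trifluoromethyl member: `Fc1ccccc1[C:5]#[N+:2][S-:7].C[C:6]#[C:8]C(F)(F)F>>C[c:6]1[c:5](-c2ccccc2F)[n:2][s:7][c:8]1C(F)(F)F`. Hydroxymethyl member: `Fc1ccccc1[C:5]#[N+:2][S-:7].C[C:6]#[C:8]CO>>C[c:6]1[c:5](-c2ccccc2F)[n:2][s:7][c:8]1CO`. As drawn, from left to right, either reaction is a 1,3-dipolar cycloaddition of a nitrile sulfide to an alkyne.

One group separates the two: the substituent on C8 of the alkyne is trifluoromethyl in the trifluoromethyl member and hydroxymethyl in the hydroxymethyl member. Everything else in the drawings is shared.

Start with the nitrile sulfide, the same molecule in both. C5 carries a phenyl ring with a fluorine on the ring carbon next to the point of attachment. C5 is triply bonded to N2, which holds the formal positive charge. N2 is bonded to S7, which holds the formal negative charge.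

Now the alkyne partner. C6 and C8 are joined by the triple bond, C6 carries a methyl group, and C8 carries the group that varies. Neither alkyne carbon has a hydrogen.

In both members two bonds form, C5-C6 and S7-C8, and no bond breaks as drawn. The C5-N2 and C6-C8 triple bonds become bonds of the new ring. The varied group sits directly on C8, an atom that takes one of the two new bonds.

Each product is an isothiazole, a five-membered ring of one sulfur, one nitrogen and three carbons. Going round from S7: C8 with the varied group, C6 with the methyl, C5 with the fluorophenyl ring, then N2, which closes back onto S7.

Both members' barriers are counted from the separated molecules; which barrier is the lower is said only for gaps over 1.0 kcal/mol; both levels use one set of geometries, optimised at B3LYP-D3(BJ)/def2-SVP; electronic energy and the gas phase apply to every barrier here. At B3LYP/def2-SVP the barrier is 16.3 kcal/mol for the trifluoromethyl member and 17.4 kcal/mol for the hydroxymethyl member; between the two lies a gap of 1.1 kcal/mol, the trifluoromethyl member being the lower. The barriers at B3LYP-D3(BJ)/def2-SVP are 7.2 kcal/mol for the trifluoromethyl member and 8.1 kcal/mol for the hydroxymethyl member: the two lie 0.9 kcal/mol apart, too close to call. The trifluoromethyl member's barrier moves by -9.1 kcal/mol from B3LYP/def2-SVP to B3LYP-D3(BJ)/def2-SVP, the hydroxymethyl member's by -9.3 kcal/mol; the gap, the hydroxymethyl member's barrier less the trifluoromethyl member's, goes from +1.1 kcal/mol to +0.9 kcal/mol: a move of 0.2 kcal/mol. For the 312 pairs counted in this class, which 247 reactions make up, a single barrier moves by a median of 7.7 kcal/mol, the gap of a pair by a median of 0.3 kcal/mol, signs left aside; eight of ten gaps stay within 0.8 kcal/mol; the order that is called at B3LYP/def2-SVP, in 111 pairs, stands at B3LYP-D3(BJ)/def2-SVP in 79, is turned round in 5 and is too close to call in 27; this pair is among those counted. Should a further pair of this class come up, the estimate of the gap at B3LYP-D3(BJ)/def2-SVP is the gap at B3LYP/def2-SVP, to within 0.8 kcal/mol in eight cases of ten; a barrier by itself moves by 7.7 kcal/mol in the median, at least twice as far as a gap (0.3 kcal/mol); these numbers are on the change of level alone, not on how true either level is. With 0.2 kcal/mol, the move of this pair's gap lies within the allowance of 0.8 kcal/mol; and the order that is called at B3LYP/def2-SVP cannot be called at B3LYP-D3(BJ)/def2-SVP.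

How often such an estimate holds was counted on some computed cases of the class; for further cases it may hold less often.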